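`CC(=O)O[C:3]1=[C:5](C)[CH2:9]C[CH2:1]1>>CC(=O)O[C:3]1=[CH:1]C[CH:9]=[C:5]1C.[H][H]`

`CO[C:3]1=[C:5](C)[CH2:9]C[CH2:1]1>>CO[C:3]1=[CH:1]C[CH:9]=[C:5]1C.[H][H]`

Read from left to right, both reactions drawn here are of one class: each is a loss of dihydrogen from a five-membered ring (a 1,4-elimination across the ring).

Same in both: the ring and every atom that reacts. Each reactant is a cyclopentene with five ring carbons: C3, C5, C9, C1 and an unlabelled methylene carbon linking C9 to C1. The ring double bond is C3-C5, and C5 carries a methyl group. C9, bonded to C5, holds H9; C1, bonded to C3, holds H1.

For the acetoxy member and the methoxy member alike, the H9-H1 bond forms, and the H9-C9 and C1-H1 bonds break. C9-C5 and C3-C1 each rise to a double bond, and C5-C3 drops to a single bond.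

One group is changed, and it sits on C3, attached through oxygen. The acetoxy member has an acetyl unit on that oxygen; the methoxy member has a methyl group there. C3 holds no reacting hydrogen, but it is an end of both C5-C3 and C3-C1, so the group stands directly on a reacting atom, next to C1 and next to C5. C5 separates C3 from C9.

Each member gives dihydrogen, made of H9 and H1, and a cyclopentadiene that keeps its group on C3 and its methyl group on C5.

The level and the medium stay the same throughout: B3LYP-D3(BJ)/def2-SVP, in the gas phase; which barrier is the lower is said only for gaps over 1.0 kcal/mol; for either member a barrier is the height above the reactant at its lowest located minimum; one set of geometries, from B3LYP-D3(BJ)/def2-SVP, serves both kinds of energy, and the harmonic frequencies come from there too; the free energies are for 298.15 K, each molecule taken as an ideal gas at 1 atm.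

In electronic energy the calculation gives 62.2 kcal/mol for the acetoxy member and 59.8 kcal/mol for the methoxy member; the methoxy member's is the lower by 2.4 kcal/mol.

In free energy the barrier is 56.4 kcal/mol for the acetoxy member and 54.8 kcal/mol for the methoxy member, a gap of 1.6 kcal/mol with the methoxy member as the lower.

The acetoxy member's barrier moves by -5.8 kcal/mol from electronic energy to free energy, the methoxy member's by -5.0 kcal/mol; the gap between the two, counted as the methoxy member's barrier less the acetoxy member's, changes from -2.4 kcal/mol to -1.6 kcal/mol, by 0.8 kcal/mol.

For the 245 pairs counted in this class, which 213 reactions make up, a barrier's move has a median size of 4.0 kcal/mol, a gap's move one of 0.3 kcal/mol, and eight of ten gaps move by no more than 0.6 kcal/mol; 72 of the pairs have a gap that is called in electronic energy: in free energy the order is kept in 52 of these, turned round in none and too close to call in 20; this pair is among those counted.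

If a further pair of this class is in question, the gap in electronic energy stands for the gap in free energy, give or take 0.6 kcal/mol in eight cases of ten; a barrier by itself moves by 4.0 kcal/mol in the median, at least twice as far as a gap (0.3 kcal/mol); none of these numbers says how accurate the harmonic treatment is.

Here the gap moves by 0.8 kcal/mol, which is beyond the allowance of 0.6 kcal/mol; the pair's order holds: the methoxy member has the lower barrier in electronic energy and in free energy.

How often such an estimate holds was counted on some computed cases of the class; for further cases it may hold less often.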